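Let us draw the ring on the board, `O=[C:6]1[CH2:7][CH:9]=[CH:3][C@H:8](Cc2ccccc2)[O:5]1`. C6 is the carbonyl carbon of the lactone, with the ring oxygen O5 on one side and the methylene carbon C7 on the other. C8 carries O5 and the benzyl group, and the ring double bond C9-C3 stands between C7 and C8. The ring as drawn has six atoms. Two bonds must break, C7-C6 and C8-O5, which gives carbon dioxide, `O=[C:6]=[O:5]`, and the diene `[CH2:7]=[CH:9]/[CH:3]=[CH:8]\Cc1ccccc1`. C7-C9 and C3-C8 each rise to a double bond, O5-C6 rises to a double bond, and C9-C3 drops to a single bond.

The forecaster pictured one concerted cycloreversion with C8-O5 breaking ahead of C7-C6. It reasoned that the benzyl group on C8 would stabilize partial positive or radical character there. The forecaster judged that the stable small molecule and the conjugated diene would help the saddle point, while the ordinary bonds being broken would resist it. The forecaster expected carbon dioxide and the conjugation of the diene to outweigh the lost ring bonding and make the step mildly downhill.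

Now we need energies: what follows is electronic energy at ωB97M-V/def2-TZVP on geometries from B3LYP-D3(BJ)/def2-SVP in the gas phase wherever nothing else is named, with each barrier counted from the reactant at its lowest located minimum. For the saddle point on the way out of the lactone, the calculation gives a barrier of 52.6 kcal/mol in electronic energy above the reactant at its lowest located minimum at ωB97M-V/def2-TZVP//B3LYP-D3(BJ)/def2-SVP in the gas phase. On the climb itself, the blind forecast of 42.0 kcal/mol for the barrier in electronic energy above the reactant at its lowest located minimum at ωB97M-V/def2-TZVP//B3LYP-D3(BJ)/def2-SVP in the gas phase was 10.6 kcal/mol too low. The overall step comes to a reaction energy of 7.2 kcal/mol in electronic energy between the separate, relaxed molecules of the two sides at ωB97M-V/def2-TZVP//B3LYP-D3(BJ)/def2-SVP in the gas phase. The blind forecast of -7.0 kcal/mol for the reaction energy in electronic energy between the separate, relaxed molecules of the two sides at ωB97M-V/def2-TZVP//B3LYP-D3(BJ)/def2-SVP in the gas phase was 14.2 kcal/mol too low.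

Now we keep this one saddle point and walk through the kinds of energy. With zero-point energy we write a barrier of 49.8 kcal/mol in electronic energy with zero-point energy above the reactant at its lowest located minimum at ωB97M-V/def2-TZVP//B3LYP-D3(BJ)/def2-SVP in the gas phase. The enthalpy of activation is the heat content of the saddle point minus that of the reactant, taken at constant pressure with the vibrational and thermal terms included. Next on the board comes a barrier of 50.3 kcal/mol in enthalpy above the reactant at its lowest located minimum at ωB97M-V/def2-TZVP//B3LYP-D3(BJ)/def2-SVP in the gas phase. The harmonic free energy gives a barrier of 48.5 kcal/mol in free energy (harmonic, 1 atm) above the reactant at its lowest located minimum at ωB97M-V/def2-TZVP//B3LYP-D3(BJ)/def2-SVP in the gas phase, and a change of standard state gives a barrier of 48.5 kcal/mol in free energy (harmonic, 1 M) above the reactant at its lowest located minimum at ωB97M-V/def2-TZVP//B3LYP-D3(BJ)/def2-SVP in the gas phase. With the Grimme treatment of the low modes we have a barrier of 49.0 kcal/mol in free energy (low modes after Grimme, 1 atm) above the reactant at its lowest located minimum at ωB97M-V/def2-TZVP//B3LYP-D3(BJ)/def2-SVP in the gas phase. The same change of standard state brings us to a barrier of 49.0 kcal/mol in free energy (low modes after Grimme, 1 M) above the reactant at its lowest located minimum at ωB97M-V/def2-TZVP//B3LYP-D3(BJ)/def2-SVP in the gas phase.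

Now we hold the structures still and change the method: with the saddle point and the minima on both sides kept as optimised at B3LYP-D3(BJ)/def2-SVP, the barrier in electronic energy above the reactant at its lowest located minimum in the gas phase comes to 46.2 kcal/mol at B3LYP-D3(BJ)/def2-SVP, 42.5 kcal/mol at B3LYP-D3(BJ)/def2-TZVP, 51.5 kcal/mol at PBE0-D3(BJ)/def2-SVP, 50.6 kcal/mol at ωB97X-D/def2-TZVP and 52.6 kcal/mol at ωB97M-V/def2-TZVP. We write the shifts against the geometry's own level beside these. First, going from B3LYP-D3(BJ)/def2-SVP to B3LYP-D3(BJ)/def2-TZVP//B3LYP-D3(BJ)/def2-SVP, in electronic energy in the gas phase, lowers the barrier, counted from the reactant at its lowest located minimum, by 3.7 kcal/mol. Next, going from B3LYP-D3(BJ)/def2-SVP to PBE0-D3(BJ)/def2-SVP//B3LYP-D3(BJ)/def2-SVP, in electronic energy in the gas phase, raises the barrier, counted from the reactant at its lowest located minimum, by 5.3 kcal/mol. Then going from B3LYP-D3(BJ)/def2-SVP to ωB97X-D/def2-TZVP//B3LYP-D3(BJ)/def2-SVP, in electronic energy in the gas phase, raises the barrier, counted from the reactant at its lowest located minimum, by 4.4 kcal/mol.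

Last, the continuum media go on the board. We begin with toluene: going from the gas phase to a conductor-like polarizable continuum model of toluene at B3LYP-D3(BJ)/def2-SVP, in electronic energy, lowers the barrier, counted from the reactant at its lowest located minimum, by 1.5 kcal/mol. Its second model follows: going from the gas phase to the SMD (solvation model based on density) continuum model of toluene at B3LYP-D3(BJ)/def2-SVP, in electronic energy, lowers the barrier, counted from the reactant at its lowest located minimum, by 1.3 kcal/mol. For acetonitrile, going from the gas phase to a conductor-like polarizable continuum model of acetonitrile at B3LYP-D3(BJ)/def2-SVP, in electronic energy, lowers the barrier, counted from the reactant at its lowest located minimum, by 2.9 kcal/mol. And going from the gas phase to the SMD (solvation model based on density) continuum model of acetonitrile at B3LYP-D3(BJ)/def2-SVP, in electronic energy, lowers the barrier, counted from the reactant at its lowest located minimum, by 2.5 kcal/mol.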